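The bonds to make and break can be read straight off `COc1cc[n:9]cc1.C=C[CH2:5][Br:2]>>C=C[CH2:5][n+:9]1ccc(OC)cc1.[Br-:2]`: N9-C5 forms and C5-Br2 breaks. The step drawn here, read from left to right, is a Menshutkin-type alkylation of an azine at nitrogen by an alkyl halide. One starting molecule is a six-membered ring carrying a methoxy group. Its ring nitrogen, N9, stands opposite the carbon that bears that group. The other starting molecule is a three-carbon chain with a double bond at one end and bromine at the other. The carbon C5 is the one that swaps partners: it starts bonded to Br2 and ends bonded to N9. On the right, the ring nitrogen carries a positive charge and the bromine has left as bromide with a negative charge, while the methoxy group and the double bond stand as they did.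

So two neutral molecules become a pair of ions. If a colleague asks me how high the barrier of this step is, which figure do I write in my notebook? How far apart do the possible answers lie, and which way does each choice move them?

The convention comes first: the level is ωB97M-V/def2-TZVP//B3LYP-D3(BJ)/ma-def2-SVP (with p functions on hydrogen) in a conductor-like polarizable continuum model of acetonitrile and the energies are given in electronic energy, unless something else is named; a barrier is counted from the separated molecules; the geometries were optimised in that medium too. The bare starting figure for the saddle point is a 13.2 kcal/mol barrier in electronic energy above the separated molecules at ωB97M-V/def2-TZVP//B3LYP-D3(BJ)/ma-def2-SVP (with p functions on hydrogen) in a conductor-like polarizable continuum model of acetonitrile.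

Does that figure move once the vibrations come in? With zero-point energy included, the calculation arrives at a 13.5 kcal/mol barrier in electronic energy with zero-point energy above the separated molecules at ωB97M-V/def2-TZVP//B3LYP-D3(BJ)/ma-def2-SVP (with p functions on hydrogen) in a conductor-like polarizable continuum model of acetonitrile. Enthalpy is the next kind on the way, and for it the step has a 13.9 kcal/mol barrier in enthalpy above the separated molecules at ωB97M-V/def2-TZVP//B3LYP-D3(BJ)/ma-def2-SVP (with p functions on hydrogen) in a conductor-like polarizable continuum model of acetonitrile.

Free energy is the kind I turn to now: going from electronic energy to free energy (harmonic, 1 atm) at B3LYP-D3(BJ)/ma-def2-SVP (with p functions on hydrogen) in a conductor-like polarizable continuum model of acetonitrile raises the barrier, counted from the separated molecules, by 10.8 kcal/mol. The step itself stands at a 24.1 kcal/mol barrier in free energy (harmonic, 1 atm) above the separated molecules at ωB97M-V/def2-TZVP//B3LYP-D3(BJ)/ma-def2-SVP (with p functions on hydrogen) in a conductor-like polarizable continuum model of acetonitrile.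

There is still a choice to make about the soft vibrations. The treatment of low modes after Grimme gives each vibration an entropy between that of a harmonic oscillator and that of a free rotor, closer to the rotor the softer the vibration, while zero-point energy and enthalpy stay harmonic. Handled this way, the step comes out with a 25.7 kcal/mol barrier in free energy (low modes after Grimme, 1 atm) above the separated molecules at ωB97M-V/def2-TZVP//B3LYP-D3(BJ)/ma-def2-SVP (with p functions on hydrogen) in a conductor-like polarizable continuum model of acetonitrile.

Which standard state do I mean when I write the figure down? The molar choice gives a 22.2 kcal/mol barrier in free energy (harmonic, 1 M) above the separated molecules at ωB97M-V/def2-TZVP//B3LYP-D3(BJ)/ma-def2-SVP (with p functions on hydrogen) in a conductor-like polarizable continuum model of acetonitrile. With the low modes after Grimme, the same choice gives a 23.8 kcal/mol barrier in free energy (low modes after Grimme, 1 M) above the separated molecules at ωB97M-V/def2-TZVP//B3LYP-D3(BJ)/ma-def2-SVP (with p functions on hydrogen) in a conductor-like polarizable continuum model of acetonitrile.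

Where does the step lead? The path has a reaction energy in electronic energy between the minima at the two ends of the path at B3LYP-D3(BJ)/ma-def2-SVP (with p functions on hydrogen) in a conductor-like polarizable continuum model of acetonitrile that comes to -27.0 kcal/mol. The path shows a reaction energy in electronic energy between the minima at the two ends of the path at ωB97M-V/def2-TZVP//B3LYP-D3(BJ)/ma-def2-SVP (with p functions on hydrogen) in a conductor-like polarizable continuum model of acetonitrile that comes to -23.5 kcal/mol.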